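Start with the two molecules as drawn. The furan `Cl[c:3]1o[cH:9][cH:2][cH:6]1` carries a chlorine on C3, next to the ring oxygen, while C9, on the other side of that oxygen, bears only hydrogen. In the alkene partner `CO/[CH:7]=[CH:5]/C=O` the methoxy group sits on C7 and the aldehyde group on C5.

Which bonds must change? C3-C5 forms and C9-C7 forms, giving `CO[C@H:7]1[C@H:9]2O[C@:3](Cl)([CH:6]=[CH:2]2)[C@@H:5]1C=O`. Inside the old furan, C3-C6 drops to a single bond, C2-C9 drops to a single bond, and C6-C2 rises to a double bond. C5-C7 drops to a single bond. The reacting atoms form a ring of six at the transition state, which is endo and has the aldehyde carbonyl s-cis to the reacting C5-C7 double bond.

How high would one put the barrier from the structures alone? The forecaster reasoned that the furan would be a reluctant four-carbon partner, and that giving up its ring stabilisation would cost a good part of what the new bonds return. It reasoned that the chlorine would not help the furan much. The forecaster thought that the aldehyde group would activate the alkene, while the methoxy group was thought to blunt that effect. The barrier was expected to exceed that of an open-chain diene, and the step was expected to release energy, though not as a normal diene would.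

A convention comes before any energy: what follows is electronic energy at ωB97M-V/def2-TZVP on geometries from B3LYP-D3(BJ)/def2-SVP in the gas phase wherever nothing else is named, with each barrier counted from the separated molecules. For this saddle point the calculation finds a barrier in electronic energy above the separated molecules at ωB97M-V/def2-TZVP//B3LYP-D3(BJ)/def2-SVP in the gas phase that comes to 25.8 kcal/mol. On the height, the blind forecast of 24.0 kcal/mol for the barrier in electronic energy above the separated molecules at ωB97M-V/def2-TZVP//B3LYP-D3(BJ)/def2-SVP in the gas phase came out 1.8 kcal/mol too low, which counts as a hit. Across the whole step there is a -7.4 kcal/mol reaction energy in electronic energy between the separate, relaxed molecules of the two sides at ωB97M-V/def2-TZVP//B3LYP-D3(BJ)/def2-SVP in the gas phase. The blind forecast of -13.0 kcal/mol for the reaction energy in electronic energy between the separate, relaxed molecules of the two sides at ωB97M-V/def2-TZVP//B3LYP-D3(BJ)/def2-SVP in the gas phase came out 5.6 kcal/mol too low.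

What does the kind of energy do to the figure? Zero-point energy is the vibrational energy that a molecule keeps even in its lowest state. Once it is included, going from electronic energy to electronic energy with zero-point energy at B3LYP-D3(BJ)/def2-SVP in the gas phase moves the barrier, counted from the separated molecules, by 1.0 kcal/mol, which counts as about the same. For the thermal step beyond that, going from electronic energy to enthalpy at B3LYP-D3(BJ)/def2-SVP in the gas phase moves the barrier, counted from the separated molecules, by 0.3 kcal/mol, which counts as about the same. The next kind is another matter: going from electronic energy to free energy (harmonic, 1 atm) at B3LYP-D3(BJ)/def2-SVP in the gas phase raises the barrier, counted from the separated molecules, by 14.6 kcal/mol. With the other treatment of the low modes, going from electronic energy to free energy (low modes after Grimme, 1 atm) at B3LYP-D3(BJ)/def2-SVP in the gas phase raises the barrier, counted from the separated molecules, by 15.0 kcal/mol. Changing the standard state leaves a barrier in free energy (harmonic, 1 M) above the separated molecules at ωB97M-V/def2-TZVP//B3LYP-D3(BJ)/def2-SVP in the gas phase that comes to 38.5 kcal/mol.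

From where is the count taken? The two partners can form a complex, and from that zero the same saddle point has a barrier in electronic energy above the complex of the two partners at ωB97M-V/def2-TZVP//B3LYP-D3(BJ)/def2-SVP in the gas phase that comes to 30.7 kcal/mol.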